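Diene `C[C:6](=[CH2:1])[C:9](F)=[CH2:7]`: C6 carries the methyl group, C9 next to it carries the fluorine, and C1 and C7 are the two methylene ends. Other partner `c1coc(C[CH:2]=[O:3])c1`: C2 is the aldehyde carbon, with one hydrogen and a methylene linking it to the furan ring, and O3 is the carbonyl oxygen.

Drawn as one step: `C[C:6](=[CH2:1])[C:9](F)=[CH2:7].c1coc(C[CH:2]=[O:3])c1>>C[C:6]1=[C:9](F)[CH2:7][O:3][C@@H:2](Cc2ccco2)[CH2:1]1`. C1-C2 forms and C7-O3 forms. C2-O3 drops to a single bond, C1-C6 drops to a single bond, C9-C7 drops to a single bond, and C6-C9 rises to a double bond. The product ring has six atoms: C1, C2, O3, C7, C9 and C6, with the methyl group and the fluorine on its carbon-carbon double bond.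

As drawn, from left to right, this step is a hetero-Diels-Alder reaction of a diene with a heterodienophile.

At the saddle point the reacting atoms form a ring of six atoms, and the shape is endo. The saddle point and the minima on both sides were optimised at B3LYP-D3(BJ)/def2-SVP in the gas phase. Each other level here is a single point on those geometries. So, on these same structures: which way does each change of level move the barrier, and how high is the barrier at each level?

Unless the sentence names something else, read every energy as electronic energy at B3LYP-D3(BJ)/def2-SVP in the gas phase and every barrier as measured from the separated molecules.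

Shifts go down in my notes before barriers. For the dispersion term, at B3LYP-D3(BJ)/def2-SVP, in electronic energy, the D3(BJ) dispersion term lowers the barrier, counted from the separated molecules, by 9.2 kcal/mol. With a second functional on the same basis set, in electronic energy in the gas phase, the change from B3LYP-D3(BJ)/def2-SVP to ωB97X-D/def2-SVP//B3LYP-D3(BJ)/def2-SVP raises the barrier, counted from the separated molecules, by 2.8 kcal/mol. Keeping that functional and taking the next basis set, in electronic energy in the gas phase, the change from B3LYP-D3(BJ)/def2-SVP to ωB97X-D/def2-TZVP//B3LYP-D3(BJ)/def2-SVP raises the barrier, counted from the separated molecules, by 5.8 kcal/mol. With a third functional on that basis set, in electronic energy in the gas phase, the change from B3LYP-D3(BJ)/def2-SVP to ωB97M-V/def2-TZVP//B3LYP-D3(BJ)/def2-SVP raises the barrier, counted from the separated molecules, by 5.4 kcal/mol.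

Now the barriers, in the same sequence. The optimised structures themselves carry a 19.8 kcal/mol barrier in electronic energy above the separated molecules at B3LYP-D3(BJ)/def2-SVP in the gas phase. The single point that leaves out the dispersion term comes to a 29.0 kcal/mol barrier in electronic energy above the separated molecules at B3LYP/def2-SVP//B3LYP-D3(BJ)/def2-SVP in the gas phase. Next in the calculation stands a 22.6 kcal/mol barrier in electronic energy above the separated molecules at ωB97X-D/def2-SVP//B3LYP-D3(BJ)/def2-SVP in the gas phase. Then comes a 25.6 kcal/mol barrier in electronic energy above the separated molecules at ωB97X-D/def2-TZVP//B3LYP-D3(BJ)/def2-SVP in the gas phase. The final single point carries a 25.2 kcal/mol barrier in electronic energy above the separated molecules at ωB97M-V/def2-TZVP//B3LYP-D3(BJ)/def2-SVP in the gas phase.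

Now the reaction energies, from the two partners to `CC1=C(F)CO[C@@H](Cc2ccco2)C1`. The optimised minima carry a reaction energy of -28.0 kcal/mol in electronic energy between the separate, relaxed molecules of the two sides at B3LYP-D3(BJ)/def2-SVP in the gas phase. The single point that leaves out the dispersion term comes to a reaction energy of -22.1 kcal/mol in electronic energy between the separate, relaxed molecules of the two sides at B3LYP/def2-SVP//B3LYP-D3(BJ)/def2-SVP in the gas phase. Next stands a reaction energy of -33.9 kcal/mol in electronic energy between the separate, relaxed molecules of the two sides at ωB97X-D/def2-SVP//B3LYP-D3(BJ)/def2-SVP in the gas phase. Then comes a reaction energy of -28.3 kcal/mol in electronic energy between the separate, relaxed molecules of the two sides at ωB97X-D/def2-TZVP//B3LYP-D3(BJ)/def2-SVP in the gas phase. The final single point carries a reaction energy of -28.9 kcal/mol in electronic energy between the separate, relaxed molecules of the two sides at ωB97M-V/def2-TZVP//B3LYP-D3(BJ)/def2-SVP in the gas phase.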